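The reactant side is a three-membered carbon ring that carries a methylene group outside the ring, a methyl group and a hydroxymethyl arm. The whole change reads `C=[C:9]1C(C)[CH:4]1[CH2:6][OH:7]>>C=[C:9](C(C)[CH:4]=[CH2:6])[OH:7]`. On the product side the ring is open, with a vinyl group at one end and an enol at the other. In the drawing C9-O7 forms, while C9-C4 and C6-O7 break.

Atom by atom, the IAO charge, at B3LYP-D3(BJ)/def2-SVP, in e at the reactant end of the path, then at the transition state, then at the product end: C9 0.00, 0.17, 0.23; C4 -0.15, -0.32, -0.11; C6 -0.02, -0.07, -0.29; O7 -0.53, -0.43, -0.46.

C4 is the ring carbon that holds the hydroxymethyl arm, and it ends up as the inner carbon of the vinyl group; at the transition state C4 is more negative than at the reactant end of the path, by 0.17 e, and than at the product end, by 0.21 e. C9 is the ring carbon that bears the methylene group outside the ring, and in the product it is the enol carbon that carries the hydroxyl group. For that atom the calculation finds that on the way to the transition state C9 has become more positive by 0.17 e: the largest such shift among the labelled atoms.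

Once more in the order reactant end of the path, transition state, product end, the bonds that change have these Wiberg orders (IAO basis, at B3LYP-D3(BJ)/def2-SVP): C9-O7 0.00, 0.53, 1.07; C9-C4 0.98, 0.46, 0.01; C6-O7 0.99, 0.67, 0.00; C4-C6 0.98, 1.22, 1.98.

The reacting atoms form a ring of four atoms at the transition state, made up of the two ring carbons, the methylene carbon of the arm and the hydroxyl oxygen. Within that ring, among the bonds that form or break the one furthest along at the transition state is C9-C4, which breaks, at 54% of its change in bond order; the one least far along is C6-O7, which breaks, at 32%. The synchronicity at the transition state is 0.86: it is counted only over the bonds that form or break (C9-O7, C9-C4 and C6-O7), not over those that only change their order, and 1 would mean that all of them have gone through the same share of their change in bond order.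

Reactant end of the path, transition state, product end: in that order, the sum of the Wiberg orders of the changing bonds that end at one atom: C4 (C9-C4 and C4-C6): 1.96, 1.68, 1.99, the transition state's the lowest of the three; C9 (C9-O7 and C9-C4): 0.98, 0.99, 1.08, the transition state's neither the lowest nor the highest of the three by as much as 0.10. Where a labelled atom with two or more changing bonds is more negative at the transition state than at either end of the path, the sum of these bonds' orders is lowest at the transition state, by 0.10 or more against both ends, in 95 of every 100 such atoms in the steps computed for this set as this one was, neither lowest nor highest by that much in 5, and highest in 0; C4 belongs to the 95 with the lowest sum at the transition state.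

For this passage of the hydroxyl group from the arm to the ring carbon, the computed path has a barrier of 74.6 kcal/mol in electronic energy above the minimum at the reactant end of the path at ωB97M-V/def2-TZVP//B3LYP-D3(BJ)/def2-SVP in the gas phase.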